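Let us start with the ring of atoms in which the bonds change, and put the reaction on the board: `CC(C)/[CH:1]=[S+:7]/[O-:5].CS/[CH:8]=[CH:2]/C>>CS[C@@H:8]1[C@H:1](C(C)C)[S:7][O:5][C@H:2]1C`. At the saddle point the reacting atoms C1, S7, O5, C2 and C8 form a ring of five atoms, and this saddle point is exo. Endo and exo go by the alkene's methyl group here, and not by its thioether group. As drawn, from left to right, this step is a 1,3-dipolar cycloaddition of a sulfine (a thiocarbonyl oxide) to an alkene. This sulfine has two forms, and this step starts from the one with the larger group on carbon across from the oxygen; its barrier and reaction energy count from that form alone.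

We read the left side slowly. C1 carries the isopropyl group and a double bond to S7, and S7 is bonded to O5. S7 bears a formal positive charge and O5 a formal negative one. In the other molecule, C8 carries the methylthio group and a double bond to C2, and C2 carries a methyl group. On the right, C1 is bonded to C8 and O5 to C2, so two bonds form, C1-C8 and O5-C2. C1-S7 drops to a single bond, and C8-C2 drops to a single bond. Neither S7 nor O5 bears a formal charge on the right.

The saddle point and the minima on both sides were optimised at B3LYP-D3(BJ)/def2-SVP in the gas phase, and every other level we name is a single point on those geometries. So our questions are open. How high is the barrier at the geometry's own level? How much energy does the whole reaction release? How far do those numbers differ from level to level?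

Energies are given in electronic energy at B3LYP-D3(BJ)/def2-SVP in the gas phase and a barrier is counted from the separated molecules, unless something else is named. For the geometry's own level, the calculation gives an 8.1 kcal/mol barrier in electronic energy above the separated molecules at B3LYP-D3(BJ)/def2-SVP in the gas phase. With C1-C8 and O5-C2 in place in the product, we arrive at a -43.9 kcal/mol reaction energy in electronic energy between the separate, relaxed molecules of the two sides at B3LYP-D3(BJ)/def2-SVP in the gas phase.

The next name on the board differs from the geometry's own in its basis set alone. What stands there? Single points on the same structures yield a 9.4 kcal/mol barrier in electronic energy above the separated molecules at B3LYP-D3(BJ)/6-31G(d)//B3LYP-D3(BJ)/def2-SVP in the gas phase. For the whole reaction they yield a -41.8 kcal/mol reaction energy in electronic energy between the separate, relaxed molecules of the two sides at B3LYP-D3(BJ)/6-31G(d)//B3LYP-D3(BJ)/def2-SVP in the gas phase. From B3LYP-D3(BJ)/def2-SVP to B3LYP-D3(BJ)/6-31G(d)//B3LYP-D3(BJ)/def2-SVP the barrier, counted from the separated molecules, rises by 1.3 kcal/mol; both barriers are in electronic energy in the gas phase.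

Now we keep the geometry's basis set and take another functional. This single point delivers a 14.2 kcal/mol barrier in electronic energy above the separated molecules at ωB97X-D/def2-SVP//B3LYP-D3(BJ)/def2-SVP in the gas phase. For the whole reaction it delivers a -48.2 kcal/mol reaction energy in electronic energy between the separate, relaxed molecules of the two sides at ωB97X-D/def2-SVP//B3LYP-D3(BJ)/def2-SVP in the gas phase. From B3LYP-D3(BJ)/def2-SVP to ωB97X-D/def2-SVP//B3LYP-D3(BJ)/def2-SVP the barrier, counted from the separated molecules, rises by 6.1 kcal/mol; both barriers are in electronic energy in the gas phase.

Two levels remain, each with its own functional, and they share a basis set that we have yet to use. We take them one at a time. The calculation arrives at a 20.4 kcal/mol barrier in electronic energy above the separated molecules at M06-2X/def2-TZVP//B3LYP-D3(BJ)/def2-SVP in the gas phase. The reaction comes out with a -34.4 kcal/mol reaction energy in electronic energy between the separate, relaxed molecules of the two sides at M06-2X/def2-TZVP//B3LYP-D3(BJ)/def2-SVP in the gas phase. From B3LYP-D3(BJ)/def2-SVP to M06-2X/def2-TZVP//B3LYP-D3(BJ)/def2-SVP the barrier, counted from the separated molecules, rises by 12.3 kcal/mol; both barriers are in electronic energy in the gas phase.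

And the last level on the board? Its single point yields a 20.3 kcal/mol barrier in electronic energy above the separated molecules at ωB97M-V/def2-TZVP//B3LYP-D3(BJ)/def2-SVP in the gas phase. The reaction comes out with a -34.1 kcal/mol reaction energy in electronic energy between the separate, relaxed molecules of the two sides at ωB97M-V/def2-TZVP//B3LYP-D3(BJ)/def2-SVP in the gas phase. From B3LYP-D3(BJ)/def2-SVP to ωB97M-V/def2-TZVP//B3LYP-D3(BJ)/def2-SVP the barrier, counted from the separated molecules, rises by 12.2 kcal/mol; both barriers are in electronic energy in the gas phase.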